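`CC(C)O[C:3]1=[CH:4][C:2](C)(C)[S:7][CH:8]=[CH:6]1`

I start with the drawing. C2 carries two methyl groups and is bonded to S7. C3 carries the isopropoxy group through its oxygen. C4 is the link between C2 and C3, and C3 and C4 share a ring double bond. C6 and C8 share the other ring double bond. C8 is bonded to S7, and C6 is bonded to C3. The ring has six members. I commit to that picture and write out the step: `CC(C)O[C:3]1=[CH:4][C:2](C)(C)[S:7][CH:8]=[CH:6]1>>CC(C)O/[C:3]([CH:4]=[C:2](C)C)=[CH:6]/[CH:8]=[S:7]`. As drawn, from left to right, this step is a six-electron ring opening of a 2H-thiopyran, in which the bond from sulfur to the saturated ring carbon breaks, to an open-chain thiocarbonyl compound with a cis middle double bond. So S7-C2 breaks. S7-C8 rises to a double bond. C2-C4 rises to a double bond, and so does C3-C6. C4-C3 drops to a single bond, and C6-C8 drops to a single bond. The isopropoxy group stays on C3, and both methyl groups stay on C2. That settles the atoms.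

Now the reasoning of the forecaster, who saw only these structures. The forecaster reasoned that the tertiary carbon C2 should ease the cleavage. The forecaster thought the isopropoxy group on C3 should push the cleavage along. The forecaster expected the opening to cost energy because the new thiocarbonyl bond would be weak. The forecaster concluded that such an opening should have a late transition state. The barrier was expected to lie below that of a plain homolysis of the carbon-sulfur bond, and that energy cost was expected to raise it. The forecaster expected one concerted reorganisation with no intermediate, so the path should run in one stage.

Now I walk the path. Unless something else is named, barriers are counted from the minimum at the reactant end of the path and given in electronic energy, in the gas phase, at B3LYP-D3(BJ)/def2-SVP. The bond orders are of Wiberg's kind, in the IAO basis. The bond I watch is S7-C2. 4% into the stretch of the path in which the bonds change, the electronic energy at B3LYP-D3(BJ)/def2-SVP in the gas phase stands at 4.8 kcal/mol above the minimum at the reactant end of the path; S7-C2 is 2.01 Å long (bond order 0.88).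

Where does the transition state lie? 61% of the stretch of the path in which the bonds change lies before the transition state. The blind forecast that the transition state would be late holds: early or late is judged here by the bond order: the breaking bond has come 70% of its way at the transition state (early under 40%, late over 60%), which makes it late; the place on the way, in per cent of the stretch, is a second measure.

How high is the climb? The calculation arrives at a barrier that comes to 26.5 kcal/mol above the minimum at the reactant end of the path, in electronic energy at ωB97M-V/def2-TZVP//B3LYP-D3(BJ)/def2-SVP in the gas phase. Along the path itself I take a barrier that comes to 18.1 kcal/mol above the minimum at the reactant end of the path, in electronic energy at B3LYP-D3(BJ)/def2-SVP in the gas phase. The blind forecast of 28.0 kcal/mol for the barrier in electronic energy above the minimum at the reactant end of the path at B3LYP-D3(BJ)/def2-SVP in the gas phase proved 9.9 kcal/mol too high. On the shape of the path: the blind forecast that the path would run in one stage holds: the path runs in one stage.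

I return to S7-C2. 98% into the stretch of the path in which the bonds change, the electronic energy at B3LYP-D3(BJ)/def2-SVP in the gas phase stands at 16.0 kcal/mol above the minimum at the reactant end of the path; S7-C2 is 2.92 Å long (bond order 0.07). The path goes on beyond the point at 98% of that stretch: the energy there is still 2.6 kcal/mol above the minimum at the product end of the path. The step has a reaction energy of 13.4 kcal/mol between the minima at the two ends of the path, in electronic energy at B3LYP-D3(BJ)/def2-SVP in the gas phase.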